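In `CC/[CH:1]=[N+:3](/C)[O-:6].FC(F)(F)[C:8]#[N:4]>>CC[C@@H:1]1[N:3](C)[O:6][C:8](C(F)(F)F)=[N:4]1` the bonds to be made are C1-N4 and O6-C8. As drawn, no bond comes apart entirely: C1-N3, double on the left, drops to a single bond, and N4-C8, triple on the left, drops to a double bond. The step drawn here, read from left to right, is a 1,3-dipolar cycloaddition of a nitrone to a cyano group. C1 carries the ethyl group, N3 carries the methyl group, and the trifluoromethyl group stands on C8. In the product, C1, N3, O6, C8 and N4 are closed into a ring. At the saddle point the reacting atoms form a ring of five atoms.

The saddle point and the minima on both sides were optimised at B3LYP-D3(BJ)/def2-SVP, and every other level in this account is a single point on those geometries. How high is the barrier at each of these levels? How much energy separates the two sides of the reaction at each? And how far does each barrier lie from the value at the level of the geometry?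

The setting, unless another is named: electronic energy, B3LYP-D3(BJ)/def2-SVP, the gas phase, with a barrier measured from the separated molecules. The optimised structures yield a barrier of 2.3 kcal/mol above the separated molecules, in electronic energy at B3LYP-D3(BJ)/def2-SVP in the gas phase. The first single point returns a barrier of 7.9 kcal/mol above the separated molecules, in electronic energy at B3LYP/def2-SVP//B3LYP-D3(BJ)/def2-SVP in the gas phase. The second brings a barrier of 7.4 kcal/mol above the separated molecules, in electronic energy at B3LYP/6-31G(d)//B3LYP-D3(BJ)/def2-SVP in the gas phase. The third has a barrier of 3.6 kcal/mol above the separated molecules, in electronic energy at ωB97X-D/def2-SVP//B3LYP-D3(BJ)/def2-SVP in the gas phase. The fourth single point yields a barrier of 1.8 kcal/mol above the separated molecules, in electronic energy at M06-2X/6-31G(d)//B3LYP-D3(BJ)/def2-SVP in the gas phase and a barrier of 12.1 kcal/mol above the complex of the two partners, in electronic energy at M06-2X/6-31G(d)//B3LYP-D3(BJ)/def2-SVP in the gas phase. The depth of the complex is no sharp number here: in a double-zeta basis close partners borrow each other's basis functions, and that lowers both the complex and the transition state by a few kcal/mol against the separated molecules.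

Now the two sides of the reaction, taken in the order used for the barriers. The optimised structures yield a reaction energy of -32.9 kcal/mol between the separate, relaxed molecules of the two sides, in electronic energy at B3LYP-D3(BJ)/def2-SVP in the gas phase. The first single point returns a reaction energy of -27.1 kcal/mol between the separate, relaxed molecules of the two sides, in electronic energy at B3LYP/def2-SVP//B3LYP-D3(BJ)/def2-SVP in the gas phase. The second brings a reaction energy of -27.8 kcal/mol between the separate, relaxed molecules of the two sides, in electronic energy at B3LYP/6-31G(d)//B3LYP-D3(BJ)/def2-SVP in the gas phase. The third has a reaction energy of -38.4 kcal/mol between the separate, relaxed molecules of the two sides, in electronic energy at ωB97X-D/def2-SVP//B3LYP-D3(BJ)/def2-SVP in the gas phase. The fourth comes to a reaction energy of -39.3 kcal/mol between the separate, relaxed molecules of the two sides, in electronic energy at M06-2X/6-31G(d)//B3LYP-D3(BJ)/def2-SVP in the gas phase.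

The barriers can then be set against the one at the level of the geometry, again in that order. For the pair with and without the dispersion term, at B3LYP-D3(BJ)/def2-SVP, in electronic energy, the D3(BJ) dispersion term lowers the barrier, counted from the separated molecules, by 5.6 kcal/mol. For the next pair, from B3LYP-D3(BJ)/def2-SVP to B3LYP/6-31G(d)//B3LYP-D3(BJ)/def2-SVP the barrier, counted from the separated molecules, rises by 5.1 kcal/mol; both barriers are in electronic energy in the gas phase. For the pair after that, from B3LYP-D3(BJ)/def2-SVP to ωB97X-D/def2-SVP//B3LYP-D3(BJ)/def2-SVP the barrier, counted from the separated molecules, rises by 1.3 kcal/mol; both barriers are in electronic energy in the gas phase. And for the final pair, from B3LYP-D3(BJ)/def2-SVP to M06-2X/6-31G(d)//B3LYP-D3(BJ)/def2-SVP the barrier, counted from the separated molecules, moves by 0.5 kcal/mol: the two values count as about the same; both barriers are in electronic energy in the gas phase. Outside that comparison, ωB97M-V/def2-TZVP, which benchmarks usually find more accurate, gives this step a reaction energy of -34.5 kcal/mol on the same geometries.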